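`O=c1o[cH:4][cH:9][cH:8][cH:7]1.c1cc([CH:3]=[CH2:5])cs1>>O=C1O[C@@H:4]2[CH:9]=[CH:8][C@H:7]1[C@@H:3](c1ccsc1)[CH2:5]2`

`O=c1o[cH:4][cH:9][cH:8][cH:7]1.C1CC1[CH:3]=[CH2:5]>>O=C1O[C@@H:4]2[CH:9]=[CH:8][C@H:7]1[C@@H:3](C1CC1)[CH2:5]2`

Taken from left to right as drawn, each of the two reactions is a Diels-Alder reaction of a 2-pyrone with an alkene.

A single group separates the two reactions: the 3-thienyl member carries a 3-thienyl group on C3 where the cyclopropyl member carries a cyclopropyl group. On the left-hand side of each reaction stand two molecules, the pyrone and an alkene. In the pyrone, C4 is bonded to the ring oxygen and C7 to the carbonyl carbon; the alkene has C3 as its substituted end and C5 as its methylene end. On the right-hand side of each stands one bridged bicyclic molecule. It has two bonds that the left-hand side lacks, C7-C3 and C4-C5, and these join the two reactants at both ends of the alkene. No connection between two atoms is gone, yet three double bonds of the left-hand side are single on the right: C3-C5, C7-C8 and C9-C4 each drop to a single bond. C8-C9, single in the drawn pyrone, rises to a double bond. The varied group stands directly on one of the atoms whose bonds change. On the left-hand side it is bonded to C3, an alkene carbon next to C5. On the right-hand side it is bonded to that same C3, now the ring neighbour of both C7 and C5.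

Two reaction energies within 1.0 kcal/mol of each other are too close to call; otherwise the more negative one is named as the lower; structures are not part of the comparison: reactants and products are the gas-phase ones in both media; one definition serves both members: right-hand side less left-hand side, taken between the separate, relaxed molecules of the two sides; only the medium changes; the reaction energies stay electronic and at B3LYP-D3(BJ)/def2-SVP.

In the gas phase the reaction energy of the 3-thienyl member is -23.0 kcal/mol and that of the cyclopropyl member -25.6 kcal/mol; the two differ by 2.6 kcal/mol, with the cyclopropyl member the lower.

In a conductor-like polarizable continuum model of acetonitrile the 3-thienyl member shows a reaction energy of -22.0 kcal/mol, the cyclopropyl member one of -24.7 kcal/mol; the difference comes to 2.7 kcal/mol, and the lower value belongs to the cyclopropyl member.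

On paper, the cyclopropyl member's reaction forwards and the 3-thienyl member's backwards add up to an exchange, whose energy is the cyclopropyl member's reaction energy less the 3-thienyl member's.

From the gas phase to the conductor-like model of acetonitrile, +1.0 kcal/mol is the shift of the 3-thienyl member's reaction energy and +0.9 kcal/mol that of the cyclopropyl member's; that takes the difference from -2.6 kcal/mol to -2.7 kcal/mol: a change of 0.1 kcal/mol.

From 123 reactions of this class 168 pairs were formed and counted: a pair's difference changes by a median of 0.4 kcal/mol, against 0.9 kcal/mol for a reaction energy alone, both as sizes; in eight pairs out of ten the change is 0.8 kcal/mol or less; for the 118 pairs that can be ranked in the gas phase, the ranking in the conductor-like model of acetonitrile is the same in 110, reversed in none and too close to call in 8; this pair was itself counted for the class.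

If a pair is a new one of this class, take the difference as it stands in the gas phase and use that value in the conductor-like model of acetonitrile: eight pairs out of ten stay within 0.8 kcal/mol; of the 118 ranked pairs the ranking survives in 110; a difference changes by 0.4 kcal/mol in the median, a reaction energy on its own shifts by 0.9 kcal/mol: at least twice as much; the counts compare one setting with the other and give no verdict on the continuum model.

Carried over unchanged, this pair's difference would be off by 0.1 kcal/mol, within the 0.8 kcal/mol allowed; the ranking is the same both times: the cyclopropyl member lies lower in the gas phase and in the conductor-like model of acetonitrile.

How often such an estimate holds was counted on some computed cases of the class; for further cases it may hold less often.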